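Question: which bonds change when `[H]/N=C(C)\C(N=C)=N\[H]` splits into `CC#N` and `CN=C=N`, what does the saddle point look like, and how high is the barrier?

Read the labelled reaction `[H]/N=[C:8]([N:2]=[CH2:9])/[C:3](C)=[N:1]\[H]>>C[C:3]#[N:1].N=[C:8]=[N:2][CH3:9]` atom by atom. C3 carries a methyl group and is doubly bonded to N1, and N1 bears the hydrogen H1. C3 is singly bonded to C8. C8 carries an imino group that keeps its place on both sides, and it is singly bonded to N2. N2 is doubly bonded to the terminal methylene carbon C9. In the products C3 and N1 belong to a nitrile, and C9 is a methyl carbon that holds the former H1.

Three bonds are therefore made or unmade. C9-H1 forms. N1-H1 breaks. C8-C3 breaks, and this splits the skeleton into two molecules. The three bonds between them are redrawn: C3-N1 rises to a triple bond, C8-N2 rises to a double bond, and C9-N2 drops to a single bond. The six atoms H1, N1, C3, C8, N2 and C9 form a ring at the transition state.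

How long are the forming and breaking bonds there? The calculation gives 1.33 Å for C9-H1 and 1.31 Å for N1-H1 and 2.00 Å for C8-C3 at the transition state.

How far has each bond changed? A word on terms: by bond order is meant the Wiberg bond order in the IAO basis, by charge the IAO charge, at B3LYP-D3(BJ)/def2-SVP on the data set's geometries. For the hydrogen held between N1 and C9 the calculation finds that N1-H1 has made 50% of its change in bond order at the transition state, and C9-H1 has made 47% of its change in bond order. On the two bonds to hydrogen: at the transition state, N1-H1 and C9-H1 are about equally far along. For the carbon-carbon bond the calculation finds that C8-C3 has made 56% of its change in bond order at the transition state. Across the ring, on average the three forming and breaking bonds stand at 51% of their change in bond order, and the saddle point is central.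

What have the three redrawn bonds become at that point? The calculation gives a bond order of 2.35 for C3-N1 at the transition state, a bond order of 1.60 for C8-N2 and a bond order of 1.30 for C9-N2.

What kind of hydrogen sits between the two heavy atoms? The calculation shows H1 with a charge of 0.20 e, flanked by N1 with a charge of -0.26 e and C9 with a charge of -0.24 e.

Now the energies, with their convention: barriers are counted from the reactant as the data set optimised it on its own; unless something else is named they are given in electronic energy, in the gas phase, at B3LYP-D3/TZVP. Bond orders and charges are ours, at B3LYP-D3(BJ)/def2-SVP on the geometries of the RGD1 data set; the energies are that set's own, at B3LYP-D3/TZVP; the set assigned the saddle point to this reaction with a trained classifier, and it reports no path followed from it at a DFT level. For the fragmentation the calculation gives a barrier in electronic energy at B3LYP-D3/TZVP in the gas phase (above the reactant as the data set optimised it on its own) that comes to 40.7 kcal/mol. How do the two sides compare? The calculation gives a -2.8 kcal/mol reaction energy in electronic energy at B3LYP-D3/TZVP in the gas phase (between the molecules of the two sides, each as the data set optimised it on its own). For the way back, in which the nitrile and its partner rejoin, it gives a reverse barrier of 43.5 kcal/mol in electronic energy at B3LYP-D3/TZVP in the gas phase (above the separate products, each as the data set optimised it on its own).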